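Student: How far does the barrier of this hydroxyl shift move when the same saddle point is evaluated at other levels?

Tutor: Let us begin with the structures themselves. The reactant `C[C:7]1=[N:5][NH:1][CH:2]([OH:6])C1` is a five-membered ring. C7 bears a methyl group and is drawn with a double bond to N5. N5 is joined to N1, which carries a hydrogen. N1 is joined to C2, and C2 holds the hydroxyl group through O6. A methylene carbon links C2 back to C7. In the product `C[C@:7]1([OH:6])C[CH-:2][NH+:1]=[N:5]1` the hydroxyl group stands on C7, beside the methyl group. C2 is drawn with a negative formal charge and N1 with a positive one, and the double bond is now drawn between the two nitrogen atoms.

What has to happen to the bonds, then? C2-O6 breaks and C7-O6 forms, in the same step, and the oxygen keeps its hydrogen throughout. C7-N5, drawn double in the reactant, drops to a single bond in the product. At the saddle point the reacting atoms form a ring of four atoms.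

Now your question needs energies, and these need a convention. For everything I quote, the level is B3LYP-D3(BJ)/def2-SVP in the gas phase and the energies are given in electronic energy, unless something else is named; a barrier is counted from the minimum at the reactant end of the path. The saddle point and the minima on either side of it were optimised at that level, and every other level enters as a single point on those structures. Two things are open. How high is the climb for moving the hydroxyl group across the ring? And how does the number change from one level to the next?

Taking the levels one after another, with the saddle point and the minima on both sides kept as optimised at B3LYP-D3(BJ)/def2-SVP, the barrier in electronic energy above the minimum at the reactant end of the path in the gas phase comes to 62.7 kcal/mol at B3LYP-D3(BJ)/def2-SVP, 63.7 kcal/mol at B3LYP/def2-SVP, 67.1 kcal/mol at M06-2X/def2-TZVP and 63.7 kcal/mol at ωB97M-V/def2-TZVP.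

The reaction energy deserves a paragraph of its own. At the geometry's own level the calculation gives a reaction energy of 27.6 kcal/mol in electronic energy between the minima at the two ends of the path at B3LYP-D3(BJ)/def2-SVP in the gas phase. The second value is a reaction energy of 28.1 kcal/mol in electronic energy between the minima at the two ends of the path at B3LYP/def2-SVP//B3LYP-D3(BJ)/def2-SVP in the gas phase. Next comes a reaction energy of 29.6 kcal/mol in electronic energy between the minima at the two ends of the path at M06-2X/def2-TZVP//B3LYP-D3(BJ)/def2-SVP in the gas phase. The fourth value is a reaction energy of 30.0 kcal/mol in electronic energy between the minima at the two ends of the path at ωB97M-V/def2-TZVP//B3LYP-D3(BJ)/def2-SVP in the gas phase.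

That leaves the shift against the level of the geometry: going from B3LYP-D3(BJ)/def2-SVP to M06-2X/def2-TZVP//B3LYP-D3(BJ)/def2-SVP, in electronic energy in the gas phase, raises the barrier, counted from the minimum at the reactant end of the path, by 4.4 kcal/mol.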